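Start with what the forecaster could see, and what stayed hidden. It had the two drawn structures, the list of bonds that change, and the method; it had none of the calculated numbers. You have the same drawing in front of you: `N[C:5](=O)[CH:4](N)[C:8]#[N:2]>>N[C:5](=O)[N:2]=[C:8]=[CH:4]N`. What can you read off it? In the reactant `[N:2]#[C:8][CH:4](N)[C:5](N)=O` the carbon C4 carries an amino group, the cyano group built from C8 and N2, and the carboxamide carbon C5. In the product `N[CH:4]=[C:8]=[N:2][C:5](N)=O` the carboxamide carbon stands on N2. So C4-C5 breaks, and C5-N2 forms. The four reacting atoms C4, C8, N2 and C5 make up a ring of four atoms at the transition state.

How did the forecast run from there? The forecaster reasoned that the lone pair on N2 would add to the carbonyl carbon C5 while C4-C5 stretched. It thought that the electrons of the breaking bond would flow into the carbon fragment, and that the amino group on C4 should help the leaving end. The forecaster argued that the lone pair of a linear cyano group would point away from C5, so that bending at C8 should be needed before any bonding could start. The forecaster concluded that the shift should be very slow thermally, and it expected a high barrier for that reason. The forecaster judged that the product should be the less stable side, so that the transition state should be late. It therefore expected C4-C5 to be well stretched and C5-N2 to be fairly well formed.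

Now to the calculation, and the geometry comes before the energy. Where does the migrating carbon stand with respect to its new partner? The optimised saddle point has a C5-N2 distance of 1.93 Å at the transition state, against a C5-N2 distance of 1.45 Å at the product end of the path. On this contact, the blind forecast of 1.90 Å for C5-N2 at the transition state is 0.03 Å shorter than the calculated value and counts as a hit. And the old bond? It sets out from a C4-C5 distance of 1.56 Å at the reactant end of the path, and at the saddle point you find a C4-C5 distance of 2.51 Å at the transition state. The forecast of 2.10 Å for C4-C5 is 0.41 Å shorter than the calculated value.

Lengths are one measure; you can also ask how much bonding is left. A word on the bookkeeping: the charges are IAO charges and the bond orders are of Wiberg's kind, in the IAO basis. The computed structure shows a bond order of 0.33 for C5-N2 at the transition state and a bond order of 0.11 for C4-C5. As for the sequence, along the path C5-N2 lags behind C4-C5. Which motion carries the molecule over the top? The saddle point has a single imaginary frequency of 524i cm-1, and of the stretching of the two forming and breaking bonds in the imaginary mode, C5-N2 makes up 84%. What of the path as a whole? In the calculation the path runs in two stages through a single transition state, with no minimum between them.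

How far along is the saddle point, then? Averaged over the pair, the two forming and breaking bonds have made 62% of their change in bond order on average at the transition state. About its place on the path: the blind forecast that the transition state would be late holds: the saddle point is late.

That leaves the height of the climb, and you need a convention for it: unless something else is named, an energy here is an electronic energy at B3LYP-D3(BJ)/def2-SVP in the gas phase, and a barrier is counted from the minimum at the reactant end of the path. For this shift the calculation gives a barrier in electronic energy above the minimum at the reactant end of the path at B3LYP-D3(BJ)/def2-SVP in the gas phase that comes to 76.9 kcal/mol. Set against that number, the blind forecast of 52.0 kcal/mol for the barrier in electronic energy above the minimum at the reactant end of the path at B3LYP-D3(BJ)/def2-SVP in the gas phase lies 24.9 kcal/mol under the calculated value. On the same geometries the more reliable ωB97M-V/def2-TZVP gives this step a barrier of 84.8 kcal/mol.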